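`C[C:1]#[CH:8].C[S:4][OH:5]>>C[C:1](=[CH2:8])[S@:4](C)=[O:5]`

`C[C:1]#[CH:8].COc1ccc([S:4][OH:5])cc1>>COc1ccc([S@@:4]([C:1](C)=[CH2:8])=[O:5])cc1`

Read from left to right, both reactions drawn here are of one class: each is a syn addition of a sulfenic acid to an alkyne over five centres, giving the vinyl sulfoxide.

One group separates the two reactions, and it stands on S4: a methyl group in the methyl member, a 4-methoxyphenyl group in the 4-methoxyphenyl member. This group is bonded directly to an atom that acquires a new bond; the methoxy substituent of the ring stands para to S4, further off from the reacting atoms. The alkyne is propyne in both members: C1 carries a methyl group and C8 carries a hydrogen. The other molecule is a sulfenic acid, in which S4 is bonded to the hydroxyl oxygen O5, and O5 carries H5. The bond changes are the same in both members. The C8-H5 bond forms and the C1-S4 bond forms, while the O5-H5 bond breaks. The C8-C1 triple bond drops to a double bond. The sulfur-oxygen bond, drawn single in the acid, is drawn double in the product. Each product is a vinyl sulfoxide in which S4 stands on the internal alkene carbon C1, and C8 is a methylene end bearing the former H5. S4 is bonded there to the varied group, C1 and O5.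

At 1.0 kcal/mol or less a gap counts as too close to call; electronic energy and the level B3LYP-D3(BJ)/def2-SVP hold for every barrier here; a barrier means, for both members, the height above the separated molecules; the geometries come from the gas phase for both media.

The methyl member's barrier stands at 8.0 kcal/mol and the 4-methoxyphenyl member's at 6.6 kcal/mol in the gas phase: the 4-methoxyphenyl member has the lower one, by 1.4 kcal/mol.

In a conductor-like polarizable continuum model of acetonitrile one finds a barrier of 10.7 kcal/mol for the methyl member and of 9.4 kcal/mol for the 4-methoxyphenyl member: the 4-methoxyphenyl member has the lower one, by 1.3 kcal/mol.

Between the gas phase and the conductor-like model of acetonitrile the two barriers move by +2.7 kcal/mol (the methyl member) and +2.8 kcal/mol (the 4-methoxyphenyl member): the gap (the 4-methoxyphenyl member's barrier less the methyl member's) goes from -1.4 kcal/mol to -1.3 kcal/mol and so moves by 0.1 kcal/mol.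

Taking the counted pairs of the class together, 212 pairs of 169 reactions, the median size of a barrier's move is 2.8 kcal/mol, that of a gap's move 0.3 kcal/mol; 0.8 kcal/mol or less holds for eight of ten gaps; the order that is called in the gas phase, in 99 pairs, stands in the conductor-like model of acetonitrile in 84, is turned round in none and is too close to call in 15; this pair is one of those counted.

If a further pair of this class is in question, take the gap in the gas phase as the estimate of the gap in the conductor-like model of acetonitrile, usually to within 0.8 kcal/mol; the barriers themselves move at least twice as far: 2.8 kcal/mol in the median against 0.3 kcal/mol; these numbers are on the change of medium alone, not on how true the continuum model is.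

For this pair the gap's move is 0.1 kcal/mol: within the 0.8 kcal/mol of eight in ten; the pair's order holds: the 4-methoxyphenyl member has the lower barrier in the gas phase and in the conductor-like model of acetonitrile.

How often such an estimate holds was counted on some computed cases of the class; for further cases it may hold less often.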